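Exam question: how high is the barrier of the step `Cl[C:7]([CH:2]=[CH2:1])=[CH2:3].FC(F)[CH:6]=[O:8]>>FC(F)[C@@H:6]1[CH2:3][C:7](Cl)=[CH:2][CH2:1][O:8]1` at each level of theory, with the geometries held fixed?

The ring of atoms in which the bonds change at the saddle point holds six atoms: C1, C2, C7, C3, C6 and O8. Chlorine sits on C7 of the diene, and the difluoromethyl group sits on the carbonyl carbon C6. Two bonds form, C3-C6 and C1-O8. C7-C2 rises to a double bond. C3-C7 drops to a single bond, C2-C1 drops to a single bond, and C6-O8 drops to a single bond. As drawn, from left to right, this step is a hetero-Diels-Alder reaction of a diene with a heterodienophile. The saddle point is the endo one.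

The saddle point and the minima on both sides were optimised at B3LYP-D3(BJ)/def2-SVP in the gas phase, and every other level is a single point on those geometries. How high is the barrier at the geometry's own level? What does each single point give, and how far does it stand from that value?

For the energies that come, here the level is B3LYP-D3(BJ)/def2-SVP in the gas phase, energies are told in electronic energy and a barrier is measured from the separated molecules, save where something else is named. The geometry's own level gives a barrier of 12.8 kcal/mol at B3LYP-D3(BJ)/def2-SVP in the gas phase, in electronic energy, above the separated molecules. Taking the levels one functional after another, the first single point comes to a barrier of 12.1 kcal/mol at B3LYP-D3(BJ)/6-31G(d)//B3LYP-D3(BJ)/def2-SVP in the gas phase, in electronic energy, above the separated molecules. Next stands a barrier of 14.9 kcal/mol at M06-2X/6-31G(d)//B3LYP-D3(BJ)/def2-SVP in the gas phase, in electronic energy, above the separated molecules. The third single point yields a barrier of 16.4 kcal/mol at ωB97X-D/def2-SVP//B3LYP-D3(BJ)/def2-SVP in the gas phase, in electronic energy, above the separated molecules. The fourth gives a barrier of 18.4 kcal/mol at ωB97X-D/6-311+G(d,p)//B3LYP-D3(BJ)/def2-SVP in the gas phase, in electronic energy, above the separated molecules.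

What of the energy of the whole step? The geometry's own level has a -34.9 kcal/mol reaction energy at B3LYP-D3(BJ)/def2-SVP in the gas phase, in electronic energy, between the separate, relaxed molecules of the two sides. In the same sequence of single points, the first gives a -35.2 kcal/mol reaction energy at B3LYP-D3(BJ)/6-31G(d)//B3LYP-D3(BJ)/def2-SVP in the gas phase, in electronic energy, between the separate, relaxed molecules of the two sides. The second gives a -42.0 kcal/mol reaction energy at M06-2X/6-31G(d)//B3LYP-D3(BJ)/def2-SVP in the gas phase, in electronic energy, between the separate, relaxed molecules of the two sides. The third gives a -40.4 kcal/mol reaction energy at ωB97X-D/def2-SVP//B3LYP-D3(BJ)/def2-SVP in the gas phase, in electronic energy, between the separate, relaxed molecules of the two sides. The fourth gives a -34.4 kcal/mol reaction energy at ωB97X-D/6-311+G(d,p)//B3LYP-D3(BJ)/def2-SVP in the gas phase, in electronic energy, between the separate, relaxed molecules of the two sides.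

That leaves the shifts of the barrier, taken in the same sequence. For the first single point, with B3LYP-D3(BJ)/def2-SVP as the reference, B3LYP-D3(BJ)/6-31G(d)//B3LYP-D3(BJ)/def2-SVP moves the barrier, counted from the separated molecules, by no more than 0.7 kcal/mol, in electronic energy in the gas phase: the two values count as about the same. Turning to the second, with B3LYP-D3(BJ)/def2-SVP as the reference, M06-2X/6-31G(d)//B3LYP-D3(BJ)/def2-SVP gives a barrier, counted from the separated molecules, that is 2.1 kcal/mol higher, in electronic energy in the gas phase. For the third, with B3LYP-D3(BJ)/def2-SVP as the reference, ωB97X-D/def2-SVP//B3LYP-D3(BJ)/def2-SVP gives a barrier, counted from the separated molecules, that is 3.6 kcal/mol higher, in electronic energy in the gas phase. Finally, with B3LYP-D3(BJ)/def2-SVP as the reference, ωB97X-D/6-311+G(d,p)//B3LYP-D3(BJ)/def2-SVP gives a barrier, counted from the separated molecules, that is 5.6 kcal/mol higher, in electronic energy in the gas phase.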